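At the reactant end of the path, before any bond has started to change, the molecule is the carbene `CO[C]Cc1ccc(C#N)cc1`. The reaction as drawn is `C[O:6][C:9][CH2:3]c1ccc(C#N)cc1>>C[O:6]/[CH:9]=[CH:3]/c1ccc(C#N)cc1`. The step drawn here, read from left to right, is a 1,2-shift of hydrogen in a singlet carbene. Reading the reactant along its chain, a methyl group sits on O6, O6 sits on C9, and C9 sits on C3. C9 is the carbene carbon: it has just two neighbours, O6 and C3, and it carries no hydrogen. C3 is a methylene carbon, and its two hydrogens are H3 and one unnamed hydrogen. Besides C9 and these two hydrogens, C3 carries a benzene ring. That ring has six carbons, and a cyano group stands on it para to the side chain. Beyond the hydrogens, each of the two carbons in the reacting pair thus bears one group: the methoxy group on C9 and the para-cyanophenyl group on C3. The oxygen of the methoxy group is bonded directly to the carbene carbon, and the aryl ring is bonded directly to the carbon that gives up H3.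

The product `C[O:6]/[CH:9]=[CH:3]/c1ccc(C#N)cc1` is an enol ether and an isomer of the carbene: it holds the same atoms, with one hydrogen in a new place. One bond forms in this step, H3-C9, and one breaks, H3-C3. H3 thus leaves C3 and comes to rest on the neighbouring carbon, C9. C3-C9, a single bond in the reactant, rises to a double bond. O6-C9 is a single line in both drawings. In the product C9 has three neighbours, namely O6, the former H3 and C3, and no carbene carbon remains. C3 also has three neighbours: C9, the ring and the unnamed hydrogen. The drawing places O6 and the ring on opposite sides of the new double bond. The methyl group, the ring and the cyano group appear unchanged on both sides of the arrow.

A bond's progress is the share made of its change in Wiberg bond order from end to end of the path; the energies, electronic, in the gas phase, at B3LYP-D3(BJ)/def2-SVP, count from the minimum at the reactant end of the path. The barrier comes to 18.9 kcal/mol, the reaction energy to -55.9 kcal/mol. At the saddle point H3-C9 measures 1.32 Å (bond order 0.44) and H3-C3 measures 1.33 Å (bond order 0.45). On the mean the two forming and breaking bonds have come 49% of their way at the saddle point; the 74 steps of its class computed alike show a median of 48%, eight of ten between 38% and 52%: this step lies inside that span. Of these steps the half with a reaction energy of -53.6 kcal/mol or under has its saddle points at a median of 44%, the other half at 51%: in this class the bonds have come less far at the saddle points of the more downhill steps; this step is of the more downhill half. Beside two other classes computed alike, from the most downhill on, each with its median reaction energy and the median of how far the bonds have come at its saddle points: this step's class, 74 steps: -53.6 kcal/mol, 48%; a [2+2] cycloaddition of two ketenes to a 4-alkylidene beta-lactone (the diketene type), 245 steps: -30.7 kcal/mol, 33%; a 1,3-silyl shift of an allylsilane, 45 steps: +4.2 kcal/mol, 52%. Within 10 points of the median of this step's class: there lie eight of ten or more of its steps, and so much a next step of the class has to allow for; less far the more downhill that next step is.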